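`N#C/[CH:7]=[CH:6]/[CH:1]=[CH2:5].N#C[C:8]#[CH:4]`

A cyano group sits on C7, one end of the four-carbon chain in `N#C/[CH:7]=[CH:6]/[CH:1]=[CH2:5]`, and C5 at the other end is a methylene end. C6 and C1 between them carry hydrogen alone. In `N#C[C:8]#[CH:4]` a cyano group sits on C8, and C4 carries a hydrogen.

What happens to these atoms? The step as drawn is `N#C/[CH:7]=[CH:6]/[CH:1]=[CH2:5].N#C[C:8]#[CH:4]>>N#C[C@@H:7]1[CH:6]=[CH:1][CH2:5][C:8](C#N)=[CH:4]1`. Two bonds form: C5-C8 and C7-C4. C1-C6 rises to a double bond, while C5-C1 and C6-C7 each drop to a single bond and C4-C8 drops from a triple to a double bond. The drawn product holds a ring of six atoms. As drawn, from left to right, this step is a Diels-Alder reaction with an alkyne as the dienophile.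

How high should the climb be, judged from the structures? The forecaster reasoned that two cyano groups would leave the pairing electronically mismatched. It expected the group on C7 to drain the diene and the group on C8 to make the alkyne a strong acceptor. Polarization should then help the barrier only modestly. The forecaster judged the orientation joining C7 to C4 and C5 to C8 to be the less favorable one. The forecaster expected a further cost from bringing the diene out of its extended form into the reactive one.

And how far down should the step run? The forecaster reasoned that turning two pi bonds into two sigma bonds should make it strongly downhill. The forecaster assumed that conjugation lost at C7 and gained at C8 would roughly cancel, but was mistaken about the gain, since the cyano group on C8 is already conjugated with the alkyne.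

What height does the saddle point have? Unless something else is named, an energy here is an electronic energy at ωB97M-V/def2-TZVP on geometries from B3LYP-D3(BJ)/def2-SVP in the gas phase and a barrier is counted from the separated molecules. The calculation finds a barrier of 20.7 kcal/mol above the separated molecules, in electronic energy at ωB97M-V/def2-TZVP//B3LYP-D3(BJ)/def2-SVP in the gas phase. The blind forecast of 27.0 kcal/mol for the barrier in electronic energy above the separated molecules at ωB97M-V/def2-TZVP//B3LYP-D3(BJ)/def2-SVP in the gas phase proved 6.3 kcal/mol too high.

What happens to that height as the kind of energy changes? The first stop brings a barrier of 21.7 kcal/mol above the separated molecules, in electronic energy with zero-point energy at ωB97M-V/def2-TZVP//B3LYP-D3(BJ)/def2-SVP in the gas phase.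

The enthalpy of activation is the enthalpy of the transition state minus that of the reactants: the electronic difference plus the zero-point and thermal terms at constant pressure. For this step it comes out as a barrier of 20.9 kcal/mol above the separated molecules, in enthalpy at ωB97M-V/def2-TZVP//B3LYP-D3(BJ)/def2-SVP in the gas phase.

Free energy is the next kind, and the saddle point then stands at a barrier of 32.9 kcal/mol above the separated molecules, in free energy (harmonic, 1 atm) at ωB97M-V/def2-TZVP//B3LYP-D3(BJ)/def2-SVP in the gas phase. Going from electronic energy to free energy (harmonic, 1 atm) at B3LYP-D3(BJ)/def2-SVP in the gas phase raises the barrier, counted from the separated molecules, by 12.2 kcal/mol. A separate treatment of the low modes yields a barrier of 33.2 kcal/mol above the separated molecules, in free energy (low modes after Grimme, 1 atm) at ωB97M-V/def2-TZVP//B3LYP-D3(BJ)/def2-SVP in the gas phase.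

The standard state remains. One of its two values is a barrier of 31.0 kcal/mol above the separated molecules, in free energy (harmonic, 1 M) at ωB97M-V/def2-TZVP//B3LYP-D3(BJ)/def2-SVP in the gas phase. The other, with the low modes treated separately, is a barrier of 31.3 kcal/mol above the separated molecules, in free energy (low modes after Grimme, 1 M) at ωB97M-V/def2-TZVP//B3LYP-D3(BJ)/def2-SVP in the gas phase.

Where does the step lead? It ends at a reaction energy that comes to -62.0 kcal/mol between the separate, relaxed molecules of the two sides, in electronic energy at ωB97M-V/def2-TZVP//B3LYP-D3(BJ)/def2-SVP in the gas phase. The blind forecast of -45.0 kcal/mol for the reaction energy in electronic energy between the separate, relaxed molecules of the two sides at ωB97M-V/def2-TZVP//B3LYP-D3(BJ)/def2-SVP in the gas phase proved 17.0 kcal/mol too high. The path itself shows a reaction energy that comes to -60.4 kcal/mol between the minima at the two ends of the path, in electronic energy at ωB97M-V/def2-TZVP//B3LYP-D3(BJ)/def2-SVP in the gas phase. The same path also shows a reaction energy that comes to -56.9 kcal/mol between the minima at the two ends of the path, in electronic energy at B3LYP-D3(BJ)/def2-SVP in the gas phase.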